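Let us begin with the drawing on the board, `C[C:8]#[CH:7].CC(C)(C)[S:1][OH:3]>>CC(C)(C)[S@:1](/[CH:7]=[CH:8]/C)=[O:3]`. On the left the reacting atoms stand in two molecules. The sulfur S1 carries a tert-butyl group and O3, and O3 carries H3. In the alkyne, C8 carries a methyl group, C7 carries a hydrogen of its own, and the two carbons are joined by a triple bond. Five atoms take part in the change: S1, O3, H3, C7 and C8.

Now we look to the right of the arrow. S1 still carries the tert-butyl group, it is now bonded to C7, and S1 and O3 are joined by a double bond. C8 still carries the methyl group and now also carries the former H3, so each of the two carbons holds one hydrogen. C7 and C8 are joined by a double bond, where the alkyne has a triple bond. Setting the two sides against each other, we write down what must happen: C8-H3 forms, C7-S1 forms and O3-H3 breaks.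

As drawn, from left to right, this step is a syn addition of a sulfenic acid to an alkyne over five centres, giving the vinyl sulfoxide.

For the walk along the path, energies are given in electronic energy at B3LYP-D3(BJ)/def2-SVP in the gas phase and a barrier is counted from the complex of the two partners, unless something else is named. On the same board, charges are IAO charges and bond orders are Wiberg bond orders in the IAO basis. The path runs in one stage.

H3 passes from O3 to C8, and S1 joins C7 in the same step. Where on the path does the transition state lie? 43% of the stretch of the path in which the bonds change lies before the transition state. We keep our eyes on C8-H3, C7-S1 and O3-H3, and once 43% of the stretch of the path in which the bonds change lies behind, the electronic energy at B3LYP-D3(BJ)/def2-SVP in the gas phase has come to 19.1 kcal/mol above the complex of the two partners; C8-H3 measures 1.47 Å (bond order 0.34), C7-S1 measures 2.35 Å (0.41), O3-H3 measures 1.15 Å (0.53). The computed climb to this saddle point comes to a barrier of 19.1 kcal/mol at B3LYP-D3(BJ)/def2-SVP in the gas phase, in electronic energy, above the complex of the two partners. Right beside it stands a barrier of 23.4 kcal/mol at ωB97M-V/def2-TZVP//B3LYP-D3(BJ)/def2-SVP in the gas phase, in electronic energy, above the complex of the two partners.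

H3 is the atom that both of these bonds share, so we take them as a pair. Do O3-H3 and C8-H3 change together or one after the other? Along the path O3-H3 and C8-H3 change together. And which of the two has come further at the transition state? O3-H3 and C8-H3 are about equally far along at the transition state.

Then we look at S1 and C7 once again, and at H3 between O3 and C8, and once 98% of the stretch of the path in which the bonds change lies behind, the electronic energy at B3LYP-D3(BJ)/def2-SVP in the gas phase has come to 10.8 kcal/mol below the complex of the two partners; C8-H3 measures 1.10 Å (bond order 0.86), C7-S1 measures 1.89 Å (0.84), O3-H3 measures 1.87 Å (0.06).

Note that the point at 98% of that stretch is not the path's end: its energy stands 8.2 kcal/mol above the minimum at the product end of the path. The calculation gives a reaction energy of -19.0 kcal/mol at B3LYP-D3(BJ)/def2-SVP in the gas phase, in electronic energy, between the minima at the two ends of the path.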